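A: Start with the structure as drawn, `[CH2:4]=[CH:3]/[CH:1]=[CH:9]\[C@@H:6](C)CC`. C6 carries four groups: a methyl group, an ethyl group, the hydrogen H6 and the chain that begins at C9. That chain runs on through C1 and C3 to C4, with double bonds at C9-C1 and C3-C4 and a methylene end at C4.

B: So the methyl and ethyl groups both stand on a reacting atom. Which bonds have to change?

A: H6 leaves C6 and lands on C4. The H6-C4 bond forms and the H6-C6 bond breaks. C6-C9 rises to a double bond, and C1-C3 rises to a double bond. C9-C1 drops to a single bond, and C3-C4 drops to a single bond. C4 ends as a methyl group, and C6 ends with no hydrogen. Written out, the step is `CC[C@H:6](C)/[CH:9]=[CH:1]\[CH:3]=[CH2:4]>>CC/[C:6](C)=[CH:9]/[CH:1]=[CH:3]\[CH3:4]`.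

B: That list serves both paths. Where is the fork?

A: At the new double bond on C6. One path ends in `[CH3:4]/[CH:3]=[CH:1]\[CH:9]=[C:6](/C)CC`, the EZ-alkenes product, and the other in `[CH3:4]/[CH:3]=[CH:1]\[CH:9]=[C:6](\C)CC`, the ZZ-alkenes product. Across C6-C9, the EZ-alkenes product has the ethyl group trans to C1 and the methyl group cis to it. The ZZ-alkenes product has the ethyl group cis to C1 and the methyl group trans to it.

B: What would one expect from the drawings alone?

A: The forecaster pictured a cyclic transition state with one group on C6 outside and the other inside. The forecaster reasoned that the inside group would sit close to the hydrogen on C9 (a mistake, as that hydrogen lies beside the outside group) and to the chain at C1. The forecaster argued that this position would cost energy, and that the cost would grow with the size of the group placed there. The forecaster judged that the ethyl group would be the larger of the two. The EZ-alkenes path should place the ethyl group outside and the methyl group inside, while the ZZ-alkenes path should place the ethyl group inside. The forecaster expected that the EZ-alkenes path would have the lower barrier. Barriers are counted from the reactant at its lowest located minimum; unless something else is named they are given in electronic energy, in the gas phase, at ωB97M-V/def2-TZVP//B3LYP-D3(BJ)/def2-SVP. The blind forecast that the EZ-alkenes path would have the lower barrier does not hold: the barrier in electronic energy above the reactant at its lowest located minimum at ωB97M-V/def2-TZVP//B3LYP-D3(BJ)/def2-SVP in the gas phase on the EZ-alkenes path, 40.3 kcal/mol, and that on the ZZ-alkenes path, 40.7 kcal/mol, are about the same.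

B: Then let us look at the two transition states. How does H6 stand between C4 and C6 on the EZ-alkenes path?

A: The bond orders are of Wiberg's kind, in the IAO basis, at B3LYP-D3(BJ)/def2-SVP. H6-C4 at the EZ-alkenes transition state, 1.43 Å, and H6-C6, 1.44 Å, are about the same. In the calculation, H6-C6 and H6-C4 are about equally far along at the EZ-alkenes transition state.

B: And on the ZZ-alkenes path?

A: H6-C4 at the ZZ-alkenes transition state, 1.43 Å, and H6-C6, 1.44 Å, are about the same. Here too the optimised structure gives a plain answer: H6-C6 and H6-C4 are about equally far along at the ZZ-alkenes transition state.

B: What is the gap between the two barriers, and does it name a path?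

A: The barrier in electronic energy above the reactant at its lowest located minimum at ωB97M-V/def2-TZVP//B3LYP-D3(BJ)/def2-SVP in the gas phase of the ZZ-alkenes path and that of the EZ-alkenes path lie 0.4 kcal/mol apart, which counts as about the same. On that gap, the EZ-alkenes path and the ZZ-alkenes path lie too close to name a winner.

B: Where do the saddle points stand on their paths?

A: The transition state is central in both paths.

B: What sets the two structures apart, then?

A: Set side by side, the two paths are about the same in the H6-C4 distance, the H6-C6 distance, the mean share of their change in bond order that the two forming and breaking bonds have made and the synchronicity, all at the transition state.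

B: And the energies of the two products against the reactant?

A: The reaction energy in electronic energy between the separate, relaxed molecules of the two sides at ωB97M-V/def2-TZVP//B3LYP-D3(BJ)/def2-SVP in the gas phase on the EZ-alkenes path, -2.9 kcal/mol, and that on the ZZ-alkenes path, -2.9 kcal/mol, are about the same.

B: What do the barriers look like at the level used for the geometries?

A: There, the barrier in electronic energy above the reactant at its lowest located minimum at B3LYP-D3(BJ)/def2-SVP in the gas phase on the EZ-alkenes path, 36.6 kcal/mol, and that on the ZZ-alkenes path, 37.0 kcal/mol, are about the same.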